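Question: what barrier and reaction energy does this step have at each of three levels of theory, and how far do those numbers differ from level to level?

In `FC(F)(F)c1ccc(/[CH:1]=[S+:8]/[O-:6])cc1`, C1 carries one hydrogen and a benzene ring with a trifluoromethyl group in the para position. C1 is doubly bonded to S8, and S8, with a formal positive charge, carries O6, with a formal negative charge. In `C[C:2]#[C:7]Br`, the triple bond C7-C2 has a methyl group on C2 and a bromine atom on C7. Written out, the step is `FC(F)(F)c1ccc(/[CH:1]=[S+:8]/[O-:6])cc1.C[C:2]#[C:7]Br>>C[C:2]1=[C:7](Br)[C@@H:1](c2ccc(C(F)(F)F)cc2)[S:8][O:6]1`. The step drawn here, read from left to right, is a 1,3-dipolar cycloaddition of a sulfine (a thiocarbonyl oxide) to an alkyne.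

As drawn, C1-C7 and O6-C2 are the two new bonds, C1-S8 drops to a single bond, and the triple bond C7-C2 becomes a double bond. The product is a five-membered ring of C1, C7, C2, O6 and S8, with the methyl group still on C2, the bromine on C7 and the benzene ring on C1.

The saddle point and the minima on both sides were optimised at B3LYP-D3(BJ)/def2-SVP, and at the saddle point the reacting atoms form a ring of five atoms. The other two levels, M06-2X/def2-TZVP and PBE0-D3(BJ)/def2-SVP, are single points on those geometries. What does going from the geometry's own level to each of the others do to the barrier? How high is the barrier at each level? And what of the reaction energy?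

Unless something else is named, an energy here is an electronic energy at B3LYP-D3(BJ)/def2-SVP in the gas phase, and a barrier is counted from the separated molecules. Taking the two other levels in turn, set against B3LYP-D3(BJ)/def2-SVP, M06-2X/def2-TZVP//B3LYP-D3(BJ)/def2-SVP raises the barrier, counted from the separated molecules, by 11.2 kcal/mol, both in electronic energy in the gas phase. For the second, set against B3LYP-D3(BJ)/def2-SVP, PBE0-D3(BJ)/def2-SVP//B3LYP-D3(BJ)/def2-SVP moves the barrier, counted from the separated molecules, by 0.3 kcal/mol, which counts as about the same, both in electronic energy in the gas phase. As for the height of the saddle point itself, with the saddle point and the minima on both sides kept as optimised at B3LYP-D3(BJ)/def2-SVP, the barrier in electronic energy above the separated molecules in the gas phase comes to 8.4 kcal/mol at B3LYP-D3(BJ)/def2-SVP, 19.6 kcal/mol at M06-2X/def2-TZVP and 8.7 kcal/mol at PBE0-D3(BJ)/def2-SVP.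

Now the whole step, from the two reactants to the ring. The calculation gives a reaction energy of -67.5 kcal/mol in electronic energy between the separate, relaxed molecules of the two sides at B3LYP-D3(BJ)/def2-SVP in the gas phase. Next comes a reaction energy of -56.2 kcal/mol in electronic energy between the separate, relaxed molecules of the two sides at M06-2X/def2-TZVP//B3LYP-D3(BJ)/def2-SVP in the gas phase. The third entry is a reaction energy of -74.3 kcal/mol in electronic energy between the separate, relaxed molecules of the two sides at PBE0-D3(BJ)/def2-SVP//B3LYP-D3(BJ)/def2-SVP in the gas phase.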